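Notes to self on this step, drawn as `C[O:3][CH2:9]C.C[C:2](C(O)O)=[CH2:5]>>C[O:3][C:2](C)(C(O)O)[CH2:5][CH2:9]C`.

At first sight the forecaster thought of an ether adding across a carbon-carbon double bond in a single four-centre move. The forecaster reasoned that this kind of path was orbitally disfavoured, with no catalyst or polar relay on hand. The forecaster expected the barrier to carry that whole penalty. The forecaster thought the substituents on C2 would help only modestly. It judged the ether oxygen to be a weak nucleophile and the ethyl group a poor migrating group. The forecaster expected the carbon-oxygen bond to need a long stretch before the new carbon-carbon bond gained strength. The forecaster reasoned that the disfavoured path would leave the bond reorganisation roughly midway. It concluded that the transition state would be central, clearly neither early nor late. The forecaster guessed a figure for the barrier and for the forming C5-C9 and breaking C9-O3 distances.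

Now the drawing again, slowly. O3 is bonded to a methyl group and to C9, and C9 is the methylene of an ethyl group. C2 bears a methyl group and the dihydroxymethyl group, and it is double-bonded to the methylene end C5. In the product C2 carries O3, and C5 carries C9. So C5-C9 forms, C2-O3 forms, C9-O3 breaks and C2-C5 drops to a single bond. The reacting atoms make a ring of four atoms at the transition state: C2, O3, C9 and C5.

Partner A is `C[CH2:9][O:3]C`, which bears O3 and C9, and partner B is `[CH2:5]=[C:2](C)C(O)O`, which bears C2 and C5. In the calculation, the path runs in one stage.

Start with the bond that must break. The ether begins with C9-O3 measuring 1.42 Å at the reactant end of the path. In the optimised saddle point there is C9-O3 measuring 2.25 Å at the transition state. The forecast of 2.05 Å for C9-O3 came out 0.20 Å too short.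

Now the new bond at the methylene end. The product holds C5-C9 measuring 1.54 Å at the product end of the path. For the saddle point the calculation has C5-C9 measuring 2.32 Å at the transition state. The forecast of 2.15 Å for C5-C9 came out 0.17 Å too short.

The other new bond closes the ring on the oxygen side. Its end point is C2-O3 measuring 1.44 Å at the product end of the path, and the saddle point has C2-O3 measuring 2.31 Å at the transition state.

How high does all this lie? Barriers are counted from the separated molecules; unless something else is named they are given in electronic energy, in the gas phase, at B3LYP-D3(BJ)/def2-SVP. The calculation gives a 70.7 kcal/mol barrier in electronic energy above the separated molecules at B3LYP-D3(BJ)/def2-SVP in the gas phase. The blind forecast of 55.0 kcal/mol for the barrier in electronic energy above the separated molecules at B3LYP-D3(BJ)/def2-SVP in the gas phase came out 15.7 kcal/mol too low.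

Where does that energy sit? Bending and pulling the ether costs an electronic distortion energy of partner A of 85.8 kcal/mol at B3LYP-D3(BJ)/def2-SVP in the gas phase. The alkene side comes with an electronic distortion energy of partner B of 7.0 kcal/mol at B3LYP-D3(BJ)/def2-SVP in the gas phase. Then comes an electronic interaction energy of -22.0 kcal/mol between the two distorted partners at the transition state at B3LYP-D3(BJ)/def2-SVP in the gas phase.

Frontier orbitals next: the gap from the HOMO of partner B to the LUMO of partner A, 8.6 eV, is larger than the gap from the HOMO of partner A to the LUMO of partner B, 7.1 eV.

On to bond orders and charges, where the charges are IAO charges and the bond orders are of Wiberg's kind, in the IAO basis. Charge flow is the easier thing to note down. Partner B has given up 0.11 e of charge at the transition state, and partner A has taken up 0.11 e of charge at the transition state. On the oxygen the path starts from a charge of -0.36 e on O3 at the reactant end of the path and arrives at a charge of -0.58 e on O3 at the transition state.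

How far have the bonds come? The saddle point carries C9-O3 with a bond order of 0.33, C5-C9 with a bond order of 0.35 and C2-O3 with a bond order of 0.17. The old double bond stands with C2-C5 with a bond order of 1.55. Measured against the end points, C9-O3 has covered 66% of the way to its product bond order. Likewise C5-C9 has covered 35% of the way to its product bond order, and C2-O3 has covered 18% of the way to its product bond order. The three forming and breaking bonds have made 40% of their change in bond order on average. The blind forecast that the transition state would be central does not hold: the transition state is early. This step's barrier is better taken from ωB97M-V/def2-TZVP, which on the same geometries gives 82.8 kcal/mol.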